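Which bonds have to be made and which broken in `COc1cccc(-c2cccc[n:4]2)c1.[CH2:8]1[O:9][O:5]1>>COc1cccc(-c2cccc[n+:4]2[O-:9])c1.[CH2:8]=[O:5]`? The step drawn here, read from left to right, is an oxidation of a pyridine at nitrogen to its N-oxide by a dioxirane. One bond forms, N4-O9, and two bonds break, O9-O5 and O9-C8. What does that ask of O9? It gives up both of its old neighbours and takes N4 as its new one.

Now look at the partners, and you will see what sits at those atoms. What is the pyridine here? It is a six-membered ring of five carbons and one nitrogen. That nitrogen is N4, bonded to two ring carbons, with no hydrogen and no formal charge. Of those two neighbouring carbons, one bears a hydrogen and the other bears a benzene ring. And that benzene ring? It carries a methoxy group, meta to the bond that joins the two rings.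

What about the dioxirane? It is a three-membered ring of one carbon and two oxygens. Its carbon, C8, is a methylene carbon with two hydrogens. C8 is bonded to O9 and to O5, and those two oxygens are bonded to each other.

What is new in the products? N4 bears O9 as a third neighbour, with a formal positive charge on N4 and a formal negative charge on O9. The three-membered ring is gone, and O5-C8 rises to a double bond, which makes formaldehyde.

Gas phase, electronic energies, barriers from the separated molecules; the geometries come from B3LYP-D3(BJ)/def2-SVP. At B3LYP-D3(BJ)/def2-SVP this step's barrier is 3.8 kcal/mol, at B3LYP-D3(BJ)/def2-TZVP 6.5 kcal/mol: a move by +2.7 kcal/mol. The median move among 33 steps of its class computed alike is +0.9 kcal/mol; eight of ten moves range from +0.2 kcal/mol to +2.2 kcal/mol: this step lies over the upper end of that span. The allowance is larger than the size of the class's median move, +0.9 kcal/mol, and carries more weight; for a next step computed alike expect the barrier at B3LYP-D3(BJ)/def2-TZVP within 1.3 kcal/mol of its barrier at B3LYP-D3(BJ)/def2-SVP plus the class's median: of the steps counted, eight of ten or more bear that out. This step's own barriers, 3.8 kcal/mol at B3LYP-D3(BJ)/def2-SVP and 6.5 kcal/mol at B3LYP-D3(BJ)/def2-TZVP, differ by 2.7 kcal/mol; after the median is added the sum, 4.7 kcal/mol, stands 1.8 kcal/mol away, outside the allowance. This step is not among the 33 steps counted.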